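How does a small ring like this one open, and how high is the climb on the way?

Let us take it patiently and begin with the reactant, `CC(C)C[C@@H:2]1[CH:1]=[CH:6][O:9]1`, at its end of the path. It holds a four-membered ring made of three carbons and one oxygen. Going round with the labels, we meet C2, C1, C6 and O9, and then C2 again. C2 carries one hydrogen and the isobutyl group, C1 and C6 share the double bond, and O9 bridges C6 and C2. C2 is a stereocentre on the left-hand side. The whole step, as drawn, is `CC(C)C[C@@H:2]1[CH:1]=[CH:6][O:9]1>>CC(C)C/[CH:2]=[CH:1]/[CH:6]=[O:9]`.

As drawn, from left to right, this step is a four-electron ring opening of a 2H-oxete.

Now compare the two sides atom by atom. O9-C2 breaks, so the right-hand side is an open chain. O9-C6 rises to a double bond, which gives the aldehyde group. C1-C2 rises to a double bond. C6-C1 drops to a single bond. No hydrogen moves: C1, C2 and C6 each carry one on both sides, and the isobutyl group stays on C2. That is the whole list of changes, and now we can walk along the path.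

We need two conventions for that walk. Energies are given in electronic energy at B3LYP-D3(BJ)/def2-SVP in the gas phase, unless something else is named, and a barrier is counted from the minimum at the reactant end of the path. Also, by bond order is meant the Wiberg bond order in the IAO basis.

Keep your eye on O9-C2, the bond that breaks. 23% into the stretch of the path in which the bonds change, the electronic energy at B3LYP-D3(BJ)/def2-SVP in the gas phase stands at 17.3 kcal/mol above the minimum at the reactant end of the path; O9-C2 is 1.78 Å long (bond order 0.76).

Where does the transition state lie? The transition state lies at 51% of the stretch of the path in which the bonds change, and judged by how far the bond changes have come, the transition state is central.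

And where along that stretch does the breaking of O9-C2 reach its midpoint? O9-C2 reaches half of its change at 54% of the stretch of the path in which the bonds change.

In how many stages does all of this happen? The path runs in one stage.

How high is the barrier? The climb comes out as a 22.6 kcal/mol barrier in electronic energy above the minimum at the reactant end of the path at B3LYP-D3(BJ)/def2-SVP in the gas phase. The second figure to set beside it is a 25.0 kcal/mol barrier in electronic energy above the minimum at the reactant end of the path at ωB97M-V/def2-TZVP//B3LYP-D3(BJ)/def2-SVP in the gas phase.

Then look once more at O9-C2. 77% into the stretch of the path in which the bonds change, the electronic energy at B3LYP-D3(BJ)/def2-SVP in the gas phase stands at 17.5 kcal/mol above the minimum at the reactant end of the path; O9-C2 is 2.14 Å long (bond order 0.25). At 77% of that stretch the path is not yet at its end: the energy there lies 46.0 kcal/mol above the minimum at the product end of the path. The calculation gives a reaction energy in electronic energy between the minima at the two ends of the path at B3LYP-D3(BJ)/def2-SVP in the gas phase that comes to -28.5 kcal/mol.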